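The step is drawn as `[BH3-:1][NH3+:7].C/[CH:4]=[N:6]/C>>[BH2:1][NH2:7].C[CH2:4][NH:6]C`.

As drawn, from left to right, this step is a transfer of two hydrogens from an amine borane to an imine.

What sits at the reacting atoms? B1 carries two hydrogens besides H1 and is joined to N7, which carries two hydrogens besides H7. B1 has a formal negative charge and N7 a formal positive one. In the imine, C4 bears a methyl group and one hydrogen, and N6 bears a methyl group.

What stands on each side? On the left are the amine borane `[BH3-][NH3+]` and the imine `C/C=N/C`. On the right are the aminoborane `BN`, which has no formal charges, and the amine `CCNC`.

Which bonds are new and which are gone? H1 passes from B1 to C4: B1-H1 breaks and H1-C4 forms. H7 passes from N7 to N6: H7-N7 breaks and H7-N6 forms. C4-N6 drops to a single bond.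

The geometries come from B3LYP-D3(BJ)/def2-SVP and stay the same at both levels; a reaction energy is the difference between the separate, relaxed molecules of the two sides; electronic energies in the gas phase are used throughout.

The reaction energy of this step is -28.0 kcal/mol at M06-2X/def2-TZVP, -26.8 kcal/mol at ωB97M-V/def2-TZVP, a shift of +1.2 kcal/mol.

For this class (127 counted steps), the median shift is +1.2 kcal/mol and eight of ten fall between +0.8 kcal/mol and +1.6 kcal/mol; this step, one of those counted, lies inside that span.

As to a further step of the class, the estimate of the reaction energy at ωB97M-V/def2-TZVP is the value at M06-2X/def2-TZVP plus 1.2 kcal/mol, usually to within 0.4 kcal/mol, as far as that span reaches from the median; what the margin covers is the shift's spread among the counted steps, not the error of either level.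

On this step -28.0 kcal/mol plus 1.2 kcal/mol gives -26.8 kcal/mol, which is the value computed at ωB97M-V/def2-TZVP to the tenth.

How often such an estimate holds was counted on some computed cases of the class; for further cases it may hold less often.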